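`CCC[C:4]#[N+:2][S-:5].c1cc([C:1]#[CH:8])co1>>CCC[c:4]1[n:2][s:5][c:1](-c2ccoc2)[cH:8]1`

`COC(=O)C[C:4]#[N+:2][S-:5].c1cc([C:1]#[CH:8])co1>>COC(=O)C[c:4]1[n:2][s:5][c:1](-c2ccoc2)[cH:8]1`

Taken from left to right as drawn, the one reaction is a 1,3-dipolar cycloaddition of a nitrile sulfide to an alkyne and so is the other.

Both reactions, the propyl member and the (methoxycarbonyl)methyl member, share one partner on the left-hand side: the terminal alkyne, with C8 carrying its hydrogen and C1 carrying a furan ring. The other partner on the left-hand side of each is a nitrile sulfide, a chain of three atoms, C4, N2 and S5, drawn with a triple bond between C4 and N2, a positive charge on N2 and a negative charge on S5. The right-hand side of each holds one molecule, with a ring of five atoms running C4, N2, S5, C1, C8 and back to C4. Two bonds are new there, C4-C8 and S5-C1, and each joins one partner to the other. The triple bonds between C4 and N2 and between C8 and C1 are gone on the right-hand side, where each of these atom pairs is an edge of the ring. The formal charges on N2 and S5 are gone too. Every atom pair bonded on the left-hand side is still bonded on the right-hand side.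

The one group that is changed sits on C4. In the propyl member it is a chain of three carbons; in the (methoxycarbonyl)methyl member it is a methylene carbon carrying an ester group, so that the methylene carbon stands between C4 and the ester group. On the left-hand side the group is bonded directly to C4, an atom whose bonds change. On the right-hand side it is on the same atom, now a ring atom between N2 and C8.

Lower means more negative or less positive, and a lower member is named only where the two differ by more than 1.0 kcal/mol; for both members the reaction energy is taken between the separate, relaxed molecules of the two sides, right-hand side less left-hand side; the structures of reactants and products were optimised once, in the gas phase, and both media use them; what is compared throughout is the electronic reaction energy at B3LYP-D3(BJ)/def2-SVP.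

Taken in the gas phase, the reaction energy is -80.2 kcal/mol in the propyl member's case and -84.1 kcal/mol in the (methoxycarbonyl)methyl member's; the (methoxycarbonyl)methyl member's reaction energy is the lower of the two, by 3.9 kcal/mol.

In a conductor-like polarizable continuum model of toluene the reaction energy of the propyl member is -77.8 kcal/mol and that of the (methoxycarbonyl)methyl member -81.3 kcal/mol; the difference comes to 3.5 kcal/mol, and the lower value belongs to the (methoxycarbonyl)methyl member.

Subtracting the propyl member's reaction energy from the (methoxycarbonyl)methyl member's gives the energy of a formal exchange: the (methoxycarbonyl)methyl member's reaction forwards, the propyl member's backwards.

On going from the gas phase to the conductor-like model of toluene the reaction energy of the propyl member shifts by +2.4 kcal/mol, the one of the (methoxycarbonyl)methyl member by +2.8 kcal/mol; with its sign, the difference is -3.9 kcal/mol before and -3.5 kcal/mol after the change, 0.4 kcal/mol apart.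

For this class the count runs over 363 pairs, which draw on 281 reactions: the median shift of a reaction energy is 1.8 kcal/mol in size, the median change of a difference 0.2 kcal/mol; eight in ten differences change by 0.6 kcal/mol or less; of 186 pairs with a lower member in the gas phase, that member is still the lower in the conductor-like model of toluene in 176, the other one in none, and the call is too close in 10; this pair was itself counted.

For a pair of the class that was not counted, the difference in the conductor-like model of toluene can be put equal to the one in the gas phase, a rule that is off by 0.6 kcal/mol or less eight times out of ten; in 176 of the 186 ranked pairs the lower member stays the same; for a single reaction energy the median shift is 1.8 kcal/mol, two times the difference's 0.2 kcal/mol or more; the 0.6 kcal/mol reflects how the differences scatter, not how accurate the continuum model is.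

The rule, applied to this pair, misses by 0.4 kcal/mol, within the 0.6 kcal/mol allowed; in the gas phase as in the conductor-like model of toluene, the lower reaction energy belongs to the (methoxycarbonyl)methyl member.

How often such an estimate holds was counted on some computed cases of the class; for further cases it may hold less often.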